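Put yourself in the forecaster's seat and look at `N[c:7]1[cH:1][cH:9]o[n:4]1` beside `N[C:7]1=[CH:1][C@@H:9]2O[N:4]12`. The forecaster thought at once of a closure across the ring. What do the drawings themselves tell you? The reactant is a five-membered ring that holds one oxygen and one nitrogen side by side, with an amino group on C7. N4 and C9 are both ring atoms, each joined to the ring oxygen, and they are not joined to each other. In the product N4-C9 forms. That one new bond divides the old ring into a three-membered ring of N4, the oxygen and C9, and a four-membered ring of N4, C7, C1 and C9. The two small rings share the N4-C9 edge. With labels the whole change is written `N[c:7]1[n:4]o[cH:9][cH:1]1>>N[C:7]1=[CH:1][C@@H:9]2O[N:4]12`.

How did the reasoning go on from there? The forecaster reasoned that the flat ring would give up its special stability while two small rings were being built at once. It reasoned that the product should therefore lie high above the reactant. The forecaster thought the amino group on C7 would help the product somewhat, and it reasoned that this help could not offset the cost of the two small rings. From a product so high in energy the forecaster concluded that the transition state would be late. A late transition state should already have drawn N4 and C9 close, so the forecaster expected a short separation there. For the barrier the forecaster expected a very high value, of the kind it associated with closing flat rings to small fused ones.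

Now to the calculation, geometry first. What does the saddle point look like? The reacting atoms C9 and N4 form a ring of three atoms with the bridging oxygen, and the calculation gives a single imaginary frequency of 938i cm-1. It finds N4-C9 measuring 1.86 Å at the transition state, to be set beside N4-C9 measuring 1.45 Å at the product end of the path. Before you read any bond order, you need a convention: by bond order is meant the Wiberg bond order in the IAO basis, by charge the IAO charge, at B3LYP-D3(BJ)/def2-SVP. The calculation gives an N4-C9 bond order of 0.45 at the transition state, and N4-C9 has covered 38% of the way to its product bond order. What of the other three bonds? Around the four-membered ring the calculation gives a C9-C1 bond order of 1.11, a C7-C1 bond order of 1.43 and a C7-N4 bond order of 1.09. As for the course of the path, along the path the bonds change in one stage.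

Where does the charge go? At the start the calculation puts a charge of 0.06 e on C9 at the reactant end of the path and a charge of -0.21 e on N4. At the saddle point it puts a charge of 0.30 e on C9 at the transition state and a charge of -0.33 e on N4.

Now the question of height can be asked, and it needs a second convention: energies are given in electronic energy at ωB97M-V/def2-TZVP//B3LYP-D3(BJ)/def2-SVP in the gas phase, unless something else is named, and a barrier is counted from the minimum at the reactant end of the path. How high is the climb? The calculation gives a barrier of 90.9 kcal/mol in electronic energy above the minimum at the reactant end of the path at ωB97M-V/def2-TZVP//B3LYP-D3(BJ)/def2-SVP in the gas phase. Does the answer depend on the functional? On that point, the same saddle point gives a barrier in electronic energy above the minimum at the reactant end of the path in the gas phase of 93.7 kcal/mol at B3LYP-D3(BJ)/def2-SVP, 91.8 kcal/mol at M06-2X/def2-TZVP and 90.9 kcal/mol at ωB97M-V/def2-TZVP. For the bicyclic product against the reactant the calculation gives a reaction energy of 67.0 kcal/mol in electronic energy between the minima at the two ends of the path at ωB97M-V/def2-TZVP//B3LYP-D3(BJ)/def2-SVP in the gas phase.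

That leaves the three guesses, which you can now take one at a time. On the distance between the two closing atoms: the blind forecast of 1.80 Å for N4-C9 at the transition state came out 0.06 Å too short, which counts as a hit. On the place of the saddle point along the path: the blind forecast that the transition state would be late does not hold: the transition state is early. On the height of the climb: the blind forecast of 66.0 kcal/mol for the barrier in electronic energy above the minimum at the reactant end of the path at ωB97M-V/def2-TZVP//B3LYP-D3(BJ)/def2-SVP in the gas phase came out 24.9 kcal/mol too low.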